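Groups at the reacting atoms, straight from the drawing: `C1C[N+:2]([O-:1])=[CH:6]C1.COC(=O)[C:8]#[N:5]>>COC(=O)[C:8]1=[N:5][C@H:6]2CCC[N:2]2[O:1]1`. The step drawn here, read from left to right, is a 1,3-dipolar cycloaddition of a nitrone to a nitrile.

The nitrone, `C1C[N+:2]([O-:1])=[CH:6]C1`, is a five-membered ring of three methylene carbons, N2 and C6. N2 carries the formal plus charge and O1, outside the ring on N2, the formal minus charge. C6 is double-bonded to N2 and bears one hydrogen and a ring methylene. The third neighbour of N2 is the other ring methylene at the far side of the ring. The nitrile, `COC(=O)[C:8]#[N:5]`, is an open chain: C8 carries the methyl ester group directly and is triple-bonded to N5, and N5 is the terminal atom, bearing nothing else.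

Two bonds form: C6-N5 forms between the nitrone's carbon and the nitrile's nitrogen, and O1-C8 forms between the nitrone's oxygen and the nitrile's carbon. C6-N2 drops to a single bond, and N5-C8 drops to a double bond. O1-N2 is drawn as a single bond on both sides. At the saddle point the reacting atoms O1, N2, C6, N5 and C8 form a ring of five atoms.

The product, `COC(=O)[C:8]1=[N:5][C@H:6]2CCC[N:2]2[O:1]1`, has a new five-membered ring, which shares C6-N2 with the original ring. The formal charges are gone. C8 now bears the ester group, O1 and the double bond to N5, while C6 bears its hydrogen, N2, N5 and the ring methylene and is drawn as a stereocentre.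

Geometries from B3LYP-D3(BJ)/def2-SVP; on them electronic energies in the gas phase, barriers from the separated molecules. At B3LYP-D3(BJ)/def2-SVP this step's barrier is 4.0 kcal/mol, at ωB97M-V/def2-TZVP 5.8 kcal/mol: a move by +1.8 kcal/mol. Over 36 steps of the class, computed alike, that change has a median of +3.2 kcal/mol; its middle eight tenths run from +1.3 kcal/mol to +4.0 kcal/mol: this step lies inside that span. A next step of this class computed alike: its barrier at B3LYP-D3(BJ)/def2-SVP plus the class's median, give or take 1.9 kcal/mol, is what to expect at ωB97M-V/def2-TZVP: it held in eight of ten or more of these steps. For this step the sum is 7.2 kcal/mol and the barrier at ωB97M-V/def2-TZVP 5.8 kcal/mol: 1.4 kcal/mol apart, within the allowance; taken as it is, the barrier at B3LYP-D3(BJ)/def2-SVP misses that at ωB97M-V/def2-TZVP by 1.8 kcal/mol; this step is itself among the 36 steps counted.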